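Take the ring of atoms in which the bonds change: at the saddle point of the reaction `[CH:4]#[N+:7][NH-:5].c1ccc([C:8](c2ncco2)=[O:3])cc1>>c1ccc([C@@:8]2(c3ncco3)[NH:5][N:7]=[CH:4][O:3]2)cc1`, the reacting atoms C4, N7, N5, C8 and O3 form a ring of five. The step drawn here, read from left to right, is a 1,3-dipolar cycloaddition of a nitrile imine to a carbonyl group.

What are the two molecules? The nitrile imine `[CH:4]#[N+:7][NH-:5]` is a chain of three heavy atoms. C4 is its carbon end and bears one hydrogen, and a triple bond joins it to N7. N7 is the middle atom: it carries a formal positive charge and bears no hydrogen. N5 is the nitrogen end: it bears one hydrogen and carries a formal negative charge. As drawn, a single bond joins N7 and N5.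

The ketone `c1ccc([C:8](c2ncco2)=[O:3])cc1` brings the other two reacting atoms, C8 and O3, joined by a double bond. C8 bears two rings: a phenyl ring, and an oxazole ring attached through the carbon that lies between the ring nitrogen and the ring oxygen. O3 bears nothing beyond C8.

Which bonds change? Two bonds form. C4-O3 forms, joining the carbon end of the chain to the carbonyl oxygen. N5-C8 forms, joining the nitrogen end of the chain to the carbonyl carbon. C4-N7 drops to a double bond, and O3-C8 drops to a single bond.

What is new in the product `c1ccc([C@@:8]2(c3ncco3)[NH:5][N:7]=[CH:4][O:3]2)cc1`? A ring now holds both nitrogens, the oxygen and two carbons, and the formal charges are gone. C8 is a stereocentre that bears O3, N5, the phenyl ring and the oxazole ring, while C4 and N5 each bear their hydrogen.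

In this class two molecules meet at the saddle point; level, geometries and harmonic frequencies: B3LYP-D3(BJ)/def2-SVP; ideal gases, 298.15 K, 1 atm each; barriers count from the separated molecules. Added here are the changes in zero-point energy and thermal enthalpy and the entropy term, which is minus the temperature times the change in entropy. 4.7 kcal/mol in electronic energy, 17.5 kcal/mol in free energy: a correction of +12.8 kcal/mol. The entropy term alone comes to +12.4 kcal/mol: at the saddle point two molecules move as one unit, and free motion has turned into vibration. 39 reactions of the class are counted: their median correction is +13.7 kcal/mol, and four of five run from +12.8 kcal/mol to +14.8 kcal/mol; here it lies at the lower end of that range. A margin of 1.1 kcal/mol around the electronic barrier plus 13.7 kcal/mol took in at least four in five of these reactions: keep it for a further reaction. 4.7 kcal/mol plus 13.7 kcal/mol makes 18.4 kcal/mol; computed: 17.5 kcal/mol; the gap, 0.9 kcal/mol, lies inside the margin.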